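Start with the groups on the reacting atoms, as you can read them off this reaction: `O=S(=O)(c1ccccc1)[N:4]=[N+:3]=[N-:2].C[C:7]#[C:1]Br>>C[c:7]1[n:4](S(=O)(=O)c2ccccc2)[n:3][n:2][c:1]1Br`.

As drawn, from left to right, this step is a 1,3-dipolar cycloaddition of an azide to an alkyne.

What is the azide here? It is benzenesulfonyl azide, `[N-:2]=[N+:3]=[N:4]S(=O)(=O)c1ccccc1`, with a chain of three nitrogens. N4 is the inner end of that chain and carries the sulfonyl group, whose sulfur bears two oxygens and a phenyl ring. N3 stands in the middle with a formal positive charge, and N2 is the terminal nitrogen with a formal negative charge.

And the alkyne? It is `C[C:7]#[C:1]Br`, a chain of three carbons with a bromine at one end. C7 carries the methyl group, and C1 carries the bromine.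

Which bonds have to form? You need two new bonds, N4-C7 and N2-C1, one at each end of the azide chain. Note the pairing: the nitrogen with the sulfonyl group bonds to the carbon with the methyl group, and the terminal nitrogen bonds to the carbon with the bromine. C7-C1, the triple bond of the alkyne, is drawn as a ring bond in the product.

What does that product look like? In `C[c:7]1[c:1](Br)[n:2][n:3][n:4]1S(=O)(=O)c1ccccc1`, the ring of five atoms consists of C7, N4, N3, N2 and C1, and C1 is joined back to C7.

Every barrier is taken from the separated molecules; barriers are told in electronic energy, at B3LYP-D3(BJ)/def2-SVP; a solvent model enters by single points alone, on the geometries optimised in the gas phase.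

The barrier of this step is 17.4 kcal/mol in a conductor-like polarizable continuum model of acetonitrile, 16.2 kcal/mol in the SMD (solvation model based on density) continuum model of acetonitrile: the change of model shifts the barrier by -1.2 kcal/mol.

Among the steps counted for the class, 465 in all, the barrier shifts by a median of -1.1 kcal/mol, in eight of ten steps by -1.3 kcal/mol to -0.8 kcal/mol; this step, itself counted, lies within that span.

With a further step of the class in view, the class's rule gives that step's barrier in the SMD model of acetonitrile as the one in the conductor-like model of acetonitrile less 1.1 kcal/mol, plus or minus 0.3 kcal/mol (so far does the span reach from its median); what the margin covers is the shift's spread among the counted steps, not a model's error.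

This step's barrier by the rule is 17.4 kcal/mol less 1.1 kcal/mol, which is 16.3 kcal/mol, beside 16.2 kcal/mol computed in the SMD model of acetonitrile, a distance of 0.1 kcal/mol, inside the margin; the barrier in the conductor-like model of acetonitrile, left as it is, lies 1.2 kcal/mol from the value computed in the SMD model of acetonitrile.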